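`CO[C:6](=[S:3])[O:8][c:9]1ccc(C2OCCO2)cc1`

C9-S3 has to be made and C9-O8 has to be broken in this reaction: `CO[C:6](=[S:3])[O:8][c:9]1ccc(C2OCCO2)cc1>>CO[C:6]([S:3][c:9]1ccc(C2OCCO2)cc1)=[O:8]`.

As drawn, from left to right, this step is a 1,3 shift of an aryl group from oxygen to sulfur in O-aryl thiono compounds.

What is the molecule on the left? It is `CO[C:6](=[S:3])[O:8][c:9]1ccc(C2OCCO2)cc1`, built around C6, a carbon that carries three heteroatoms and no hydrogen. S3 is joined to C6 by a double bond and to no other atom. O8 bridges C6 and C9, and the remaining substituent on C6 is a methoxy group. C9 belongs to a benzene ring. The ring carbon opposite C9 carries a dioxolane, a five-membered ring with two oxygens, attached through the carbon that lies between those two oxygens.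

What is the molecule on the right? It is `CO[C:6](=[O:8])[S:3][c:9]1ccc(C2OCCO2)cc1`. Here S3 is the bridge, with single bonds to C6 and C9, and O8 is a carbonyl oxygen bonded to C6 alone.

What does the drawing show between C6 and its two neighbours? O8-C6 rises to a double bond. C6-S3 drops to a single bond.

What sits at the reacting atoms? C9 has two ring carbons as neighbours, and each of those bears a hydrogen. The four reacting atoms form a chain in each molecule: S3, C6, O8, C9 on the left, and O8, C6, S3, C9 on the right. Both molecules are neutral, and neither has a formal charge on any atom.

A reaction energy is the difference between the reactant and the product, each at its lowest located minimum; the comparison is of electronic energies in the gas phase; the geometries come from B3LYP-D3(BJ)/def2-SVP and stay the same at both levels. The reaction energy of this step is -12.8 kcal/mol at B3LYP-D3(BJ)/def2-SVP, -15.7 kcal/mol at B3LYP-D3(BJ)/def2-TZVP, a shift of -2.9 kcal/mol. Within the class, over 253 counted steps, the shift has its median at -2.4 kcal/mol; -2.9 kcal/mol to -2.2 kcal/mol holds eight of ten; this step, one of those counted, lies at the lower end of that span. For a further step in this class, take 2.4 kcal/mol off its reaction energy at B3LYP-D3(BJ)/def2-SVP to estimate the one at B3LYP-D3(BJ)/def2-TZVP, allowing 0.5 kcal/mol, that span's farthest reach from its median; the margin tells how well the one level can stand in for the other in this class, not how accurate either is. For this step the rule yields -12.8 kcal/mol less 2.4 kcal/mol, that is -15.2 kcal/mol; at B3LYP-D3(BJ)/def2-TZVP the calculation gives -15.7 kcal/mol; the difference, 0.5 kcal/mol, is inside the margin; taken over unchanged, the value at B3LYP-D3(BJ)/def2-SVP would lie 2.9 kcal/mol from the one at B3LYP-D3(BJ)/def2-TZVP.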